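The ring in which the bonds change has to be found in the drawn reaction: `Clc1cccc([N:8]=[N+:3]=[N-:4])c1.O=C1OC[CH:9]=[CH:1]1>>O=C1OC[C@H:9]2[N:8](c3cccc(Cl)c3)[N:3]=[N:4][C@@H:1]12`. At the saddle point the reacting atoms N8, N3, N4, C1 and C9 form a ring of five. What must happen there? Two bonds form, N8-C9 and N4-C1. C9-C1 drops to a single bond, and N8-N3 drops to a single bond. The chlorinated benzene ring stays on N8. C1 stands next to the carbonyl carbon, and C9 stands next to the ring methylene. The step drawn here, read from left to right, is a 1,3-dipolar cycloaddition of an azide to an alkene.

Before any energy, a sceptic asks where the structures come from. The saddle point and the minima on both sides were optimised at B3LYP-D3(BJ)/def2-SVP, and every other level here is a single point on those structures. The setting, unless another is named: electronic energy, B3LYP-D3(BJ)/def2-SVP, the gas phase, with a barrier measured from the separated molecules.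

What, then, has to be known? How far does the barrier of this one saddle point differ from level to level, and in which direction? Start with the level that keeps the basis set. In electronic energy in the gas phase, the change from B3LYP-D3(BJ)/def2-SVP to B3LYP/def2-SVP//B3LYP-D3(BJ)/def2-SVP raises the barrier, counted from the separated molecules, by 8.0 kcal/mol. What happens when the basis set alone changes? In electronic energy in the gas phase, the change from B3LYP-D3(BJ)/def2-SVP to B3LYP-D3(BJ)/6-31G(d)//B3LYP-D3(BJ)/def2-SVP lowers the barrier, counted from the separated molecules, by 1.5 kcal/mol. Two levels remain, each with a functional and a basis set of its own. What does the first of them do? In electronic energy in the gas phase, the change from B3LYP-D3(BJ)/def2-SVP to M06-2X/def2-TZVP//B3LYP-D3(BJ)/def2-SVP raises the barrier, counted from the separated molecules, by 8.3 kcal/mol. And the second? In electronic energy in the gas phase, the change from B3LYP-D3(BJ)/def2-SVP to ωB97X-D/6-311+G(d,p)//B3LYP-D3(BJ)/def2-SVP raises the barrier, counted from the separated molecules, by 4.7 kcal/mol.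

A shift still names no height. How high does the barrier stand at each level? With the saddle point and the minima on both sides kept as optimised at B3LYP-D3(BJ)/def2-SVP, the barrier in electronic energy above the separated molecules in the gas phase comes to 13.8 kcal/mol at B3LYP-D3(BJ)/def2-SVP, 21.8 kcal/mol at B3LYP/def2-SVP, 12.3 kcal/mol at B3LYP-D3(BJ)/6-31G(d), 22.1 kcal/mol at M06-2X/def2-TZVP and 18.5 kcal/mol at ωB97X-D/6-311+G(d,p).

Now the two ends of the step: what energy separates the two sides at each level? The reaction energy to start from is a reaction energy of -22.5 kcal/mol in electronic energy between the separate, relaxed molecules of the two sides at B3LYP-D3(BJ)/def2-SVP in the gas phase. Next in the same order stands a reaction energy of -15.0 kcal/mol in electronic energy between the separate, relaxed molecules of the two sides at B3LYP/def2-SVP//B3LYP-D3(BJ)/def2-SVP in the gas phase. After it comes a reaction energy of -24.0 kcal/mol in electronic energy between the separate, relaxed molecules of the two sides at B3LYP-D3(BJ)/6-31G(d)//B3LYP-D3(BJ)/def2-SVP in the gas phase. Then the calculation brings a reaction energy of -21.3 kcal/mol in electronic energy between the separate, relaxed molecules of the two sides at M06-2X/def2-TZVP//B3LYP-D3(BJ)/def2-SVP in the gas phase. The remaining level carries a reaction energy of -25.4 kcal/mol in electronic energy between the separate, relaxed molecules of the two sides at ωB97X-D/6-311+G(d,p)//B3LYP-D3(BJ)/def2-SVP in the gas phase.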